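`O=[c:1]1[o:6][n:8][c:9](-[c:2]2ccccc2C(F)F)[o:3]1`

Look at the ring before anything else. The reactant is a five-membered ring with two ring oxygens, one ring nitrogen and two ring carbons. C1 carries the carbonyl oxygen outside the ring and sits between O3 and O6. C9 sits between O3 and N8 and bears the aryl ring through C2. That aryl ring has a difluoromethyl group on the carbon next to C2. N8 and O6 are bonded to each other.

Here is the step as drawn: `O=[c:1]1[o:6][n:8][c:9](-[c:2]2ccccc2C(F)F)[o:3]1>>O=[C:1]=[O:6].FC(F)c1cccc[c:2]1[N:8]=[C:9]=[O:3]`.

The step drawn here, read from left to right, is a loss of carbon dioxide from a dioxazolone to an isocyanate (the Lossen type).

Now read the bonds off the drawing. C2-N8 forms and C2-C9 breaks, so the aryl ring moves from C9 to N8. N8-O6 breaks and C1-O3 breaks, so the ring opens. C9-O3 and O6-C1 each rise to a double bond.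

What can you make of that with no calculation at hand? The forecaster reasoned that N8-O6 was the weakest link in the ring and that its cleavage would start the decomposition. Once that bond stretched, the nitrogen should become electron-poor and pull the aryl ring across from C9. The forecaster expected one barrier, with N8-O6 lengthening at the transition state and C1-O3 still largely intact. A second phase should then break C1-O3 and swing the ring onto N8, so the forecaster pictured a path in two stages. N8-O6 should therefore change before C1-O3. The forecaster judged that the transition state would lie midway, since the nitrogen-oxygen bond would need a good stretch before the system committed. It guessed the barrier from the moderate heating that such rings should need.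

Now walk along the path, with two conventions in hand: barriers are counted from the minimum at the reactant end of the path; unless something else is named they are given in electronic energy, in the gas phase, at B3LYP-D3(BJ)/def2-SVP, and bond orders are Wiberg bond orders in the IAO basis.

Start by watching C1-O3 and N8-O6 in the ring. At 24% of the stretch of the path in which the bonds change the electronic energy at B3LYP-D3(BJ)/def2-SVP in the gas phase is 35.3 kcal/mol above the minimum at the reactant end of the path, with C2-N8 at 2.27 Å (bond order 0.06), C2-C9 at 1.52 Å (0.92), N8-O6 at 1.73 Å (0.63), C1-O3 at 1.94 Å (0.39).

Where does the transition state lie? The transition state comes at 36% of the stretch of the path in which the bonds change. The blind forecast that the transition state would be central holds: judged by how far the bond changes have come, the transition state is central. The forecast that C1-O3 would still be largely intact there does not hold: that bond is already mostly broken before the transition state is reached.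

How high is that saddle point? The calculation places it at a barrier of 40.1 kcal/mol in electronic energy above the minimum at the reactant end of the path at B3LYP-D3(BJ)/def2-SVP in the gas phase. Beside it stands a barrier of 43.0 kcal/mol in electronic energy above the minimum at the reactant end of the path at ωB97M-V/def2-TZVP//B3LYP-D3(BJ)/def2-SVP in the gas phase. On the height, the blind forecast of 32.0 kcal/mol for the barrier in electronic energy above the minimum at the reactant end of the path at B3LYP-D3(BJ)/def2-SVP in the gas phase came out 8.1 kcal/mol too low.

Do the bonds change together or one after the other? Along the path C2-N8 lags behind C1-O3, and along the path N8-O6 changes before C2-C9. The blind forecast that N8-O6 would change before C1-O3 along the path has the numbers leaning against it: they put C1-O3 ahead, though not by enough on every measure for a firm call. The forecast that the path would run in two stages does not hold: along the path the bonds change in one stage.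

Now look at C2-N8 and C2-C9. At 50% of the stretch of the path in which the bonds change the electronic energy at B3LYP-D3(BJ)/def2-SVP in the gas phase is 33.6 kcal/mol above the minimum at the reactant end of the path, with C2-N8 at 1.96 Å (bond order 0.39), C2-C9 at 1.59 Å (0.68), N8-O6 at 2.16 Å (0.11), C1-O3 at 2.31 Å (0.08). The point at 50% of that stretch is not the path's end: its energy stands 83.2 kcal/mol above the minimum at the product end of the path. The step has a reaction energy in electronic energy between the minima at the two ends of the path at B3LYP-D3(BJ)/def2-SVP in the gas phase that comes to -49.6 kcal/mol.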